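Which changes sooner in this molecule, the bond that is made or the bond that is lost?

The step runs as drawn: `COc1ccccc1[S@:1](=O)[O:3][CH2:2][C:9](C)=[CH2:6]>>COc1ccccc1[S:1](=O)([CH2:6][C:9](C)=[CH2:2])=[O:3]`

The step drawn here, read from left to right, is a [2,3] rearrangement of an allyl sulfinate to an allyl sulfone.

What has to change? Reading the structures, C6-S1 forms and C2-O3 breaks. S1 carries a benzene ring with a methoxy group beside the sulfur-bearing carbon, a second oxygen, and O3. C2 is the methylene on O3; C9 next to it bears a methyl group and the terminal methylene C6. In the product C6 sits on sulfur and C2 has become the terminal methylene, so C9-C2 rises to a double bond and C6-C9 drops to a single bond. O3 stays on sulfur, and O3-S1 rises to a double bond.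

How wide are the gaps at the saddle point, where S1, O3, C2, C9 and C6 form a ring of five atoms? The optimised structure, with a single imaginary frequency of 316i cm-1, has 2.50 Å for C6-S1 and 2.11 Å for C2-O3 at the transition state. The ends of the path have C2-O3 measuring 1.43 Å at the reactant end of the path and C6-S1 measuring 1.83 Å at the product end of the path.

How far has each bond come in its order? Bond orders are Wiberg bond orders in the IAO basis and charges are IAO charges, at B3LYP-D3(BJ)/def2-SVP. C6-S1 has covered 31% of the way to its product bond order at the transition state, while C2-O3 has covered 64% of the way to its product bond order. As for the sequence, along the path C2-O3 changes before C6-S1.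

Where does the saddle point lie between the two ends? The transition state is central, and the two forming and breaking bonds have made 48% of their change in bond order on average at the transition state.

Does the path stop at an intermediate? Along the path the bonds change in one stage.

What happens to the charge on the two atoms that stay bonded to each other? The oxygen carries -0.56 e on O3 at the reactant end of the path, then -0.75 e on O3 at the transition state. The sulfur carries 1.24 e on S1 at the reactant end of the path, then 1.46 e on S1 at the transition state.

How high is the climb to that saddle point? Unless something else is named, barriers are counted from the reactant at its lowest located minimum and given in electronic energy, in the gas phase, at M06-2X/def2-TZVP//B3LYP-D3(BJ)/def2-SVP. The calculation gives a 41.2 kcal/mol barrier above the reactant at its lowest located minimum, in electronic energy at M06-2X/def2-TZVP//B3LYP-D3(BJ)/def2-SVP in the gas phase.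

Where does the step end? It closes with a reaction energy that comes to -7.3 kcal/mol between the reactant and the product, each at its lowest located minimum, in electronic energy at M06-2X/def2-TZVP//B3LYP-D3(BJ)/def2-SVP in the gas phase.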